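The forecaster saw the structures, the bonds that change, the level and the medium, and it saw no number of the calculation. The step as drawn is `COCC[C:3](C)=[O+:5][BH-:8](C)C>>COCC[C@@H:3](C)[O:5][B:8](C)C`. On the left, C3 carries a methyl group and a methoxyethyl chain and is double-bonded to O5, which bears a formal positive charge. O5 is joined to B8, which bears a formal negative charge and holds H8 and two methyl groups. On the right, no formal charges remain, and C3 is a stereocentre. H8-C3 forms, B8-H8 breaks, and C3-O5 drops to a single bond. As drawn, from left to right, this step is a hydride shift from boron to carbon in the Lewis adduct of a borane and a carbonyl compound.

The forecaster pictured H8 crossing from B8 to C3 within the arrangement of B8, H8, C3 and O5. It reasoned that the two methyl groups on B8 would make the boron-hydrogen bond a reasonably good hydride donor. The forecaster judged that the positive charge on O5 would strongly activate C3. It thought that the hydride must bridge at an unfavourable angle, and it reasoned that the electronic drive would be large. The barrier should come from the balance of that angle and that drive. Relief of the formal charge separation was thought to supply a strong driving force. The forecaster concluded that a step of this kind should have a central transition state. The boron-hydrogen bond should be only modestly stretched there, and the new carbon-hydrogen bond should still be long.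

For the energies, energies are given in electronic energy at PBE0-D3(BJ)/def2-TZVP//B3LYP-D3(BJ)/def2-SVP in the gas phase, unless something else is named, and a barrier is counted from the reactant at its lowest located minimum. Between the two sides of the drawing stands a reaction energy in electronic energy between the separate, relaxed molecules of the two sides at PBE0-D3(BJ)/def2-TZVP//B3LYP-D3(BJ)/def2-SVP in the gas phase that comes to -40.2 kcal/mol. The calculation gives a 12.0 kcal/mol barrier in electronic energy above the reactant at its lowest located minimum at PBE0-D3(BJ)/def2-TZVP//B3LYP-D3(BJ)/def2-SVP in the gas phase. The blind forecast of 12.0 kcal/mol for the barrier in electronic energy above the reactant at its lowest located minimum at PBE0-D3(BJ)/def2-TZVP//B3LYP-D3(BJ)/def2-SVP in the gas phase is exactly the calculated value and counts as a hit.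

Geometry comes next, with the bond that breaks. The optimised structures have a B8-H8 distance of 1.23 Å at the reactant end of the path and a B8-H8 distance of 1.26 Å at the transition state. The forecast of 1.35 Å for B8-H8 is 0.09 Å longer than the calculated value and counts as a hit. The other bond in play is the forming one, with an H8-C3 distance of 1.10 Å at the product end of the path and an H8-C3 distance of 1.97 Å at the transition state. The forecast of 1.45 Å for H8-C3 is 0.52 Å shorter than the calculated value.

The electronic structure of the saddle point is the remaining question. The charges are IAO charges and the bond orders are of Wiberg's kind, in the IAO basis, at B3LYP-D3(BJ)/def2-SVP. The two bonds that carry the hydride appear as H8-C3 with a bond order of 0.09 at the transition state and B8-H8 with a bond order of 0.81. The ring bonds to oxygen appear as C3-O5 with a bond order of 1.44 and B8-O5 with a bond order of 0.48. The migrating atom shows H8 with a charge of -0.07 e at the reactant end of the path and H8 with a charge of -0.03 e at the transition state. The boron centre has B8 with a charge of 0.08 e at the reactant end of the path and B8 with a charge of 0.14 e at the transition state. The carbon centre has C3 with a charge of 0.42 e at the reactant end of the path and C3 with a charge of 0.45 e at the transition state.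

Where, then, does the transition state stand on the path? The path runs in one stage. H8-C3 stands at 9% of its change in bond order at the transition state, and B8-H8 stands at 14% of its change in bond order. On average the two forming and breaking bonds stand at 11% of their change in bond order. The calculation adds a synchronicity of 0.78 at the transition state. At the transition state, B8-H8 and H8-C3 are about equally far along. The blind forecast that the transition state would be central does not hold: this is an early transition state.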